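`Fc1ccc([C@@H:3]2[CH2:4][CH:6]=[N:5]2)cc1>>Fc1ccc(/[CH:3]=[N:5]/[CH:6]=[CH2:4])cc1`

`N#Cc1cccc([C@H:3]2[CH2:4][CH:6]=[N:5]2)c1>>N#Cc1cccc(/[CH:3]=[N:5]/[CH:6]=[CH2:4])c1`

The two reactions drawn here belong to one class: read from left to right, each is a four-electron ring opening of a 1-azetine.

Both the 4-fluorophenyl member and the 3-cyanophenyl member start from the same four-membered ring, made up of C3, C4, C6 and N5. C6 and N5 are joined by a double bond, C4 is a methylene carbon, and C3 carries one hydrogen and a substituted benzene ring. The bond changes are the same in both reactions. C4-C3 breaks, and the ring opens there. C6-N5 drops to a single bond. C4-C6 rises to a double bond, and N5-C3 rises to a double bond. The one thing changed is the substituent on the benzene ring attached to C3, an atom that loses a bond. In the 4-fluorophenyl member a fluorine sits para to the ring carbon bonded to C3; in the 3-cyanophenyl member a cyano group sits meta to that carbon. Either way the group stands on the benzene ring, outside the four-membered ring. Each product is an open chain running C3, N5, C6, C4, with the benzene ring on C3 and a terminal methylene at C4, drawn with the benzene ring and C6 on opposite sides of the N5-C3 double bond.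

A barrier means, for both members, the height above the reactant at its lowest located minimum; all barriers here are electronic energies from one level, B3LYP-D3(BJ)/def2-SVP; two barriers that lie 1.0 kcal/mol or less apart count as too close to call; the geometries come from the gas phase for both media.

For the 4-fluorophenyl member the barrier in the gas phase is 25.5 kcal/mol, for the 3-cyanophenyl member it is 26.6 kcal/mol; the 4-fluorophenyl member's is the lower by 1.1 kcal/mol.

The 4-fluorophenyl member's barrier stands at 25.7 kcal/mol and the 3-cyanophenyl member's at 26.8 kcal/mol in a conductor-like polarizable continuum model of toluene: the 4-fluorophenyl member has the lower one, by 1.1 kcal/mol.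

Between the gas phase and the conductor-like model of toluene the two barriers move by +0.2 kcal/mol (the 4-fluorophenyl member) and +0.2 kcal/mol (the 3-cyanophenyl member); the gap, the 3-cyanophenyl member's barrier less the 4-fluorophenyl member's, stays at +1.1 kcal/mol: no move, to the tenth.

With 399 pairs of 336 reactions of this class counted, the median size of a barrier's move is 0.2 kcal/mol, that of a gap's move 0.2 kcal/mol; 0.5 kcal/mol or less holds for eight of ten gaps; the order that is called in the gas phase, in 266 pairs, stands in the conductor-like model of toluene in 256, is turned round in none and is too close to call in 10; this pair is one of those counted.

For a further pair of this class, what the gap is in the gas phase serves as the estimate in the conductor-like model of toluene, and 0.5 kcal/mol is what eight of ten keep within; against a gap's 0.2 kcal/mol, a barrier's own median move is 0.2 kcal/mol: no more; these numbers leave aside how near the continuum model comes to the truth.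

With 0.0 kcal/mol, the move of this pair's gap lies within the 0.5 kcal/mol that eight of ten keep; the order of the two holds, with the 4-fluorophenyl member the lower in the gas phase as in the conductor-like model of toluene.

How often such an estimate holds was counted on some computed cases of the class; for further cases it may hold less often.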